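Start with me at the reactant end of the path, with both partners as drawn: `COC[C:8]#[N+:5][CH2-:4].N#CC[N:3]=[CH2:2]>>COC[C:8]1=[N:5][CH2:4][N:3](CC#N)[CH2:2]1`. As drawn, from left to right, this step is a 1,3-dipolar cycloaddition of a nitrile ylide to an imine.

Take the first partner, `COC[C:8]#[N+:5][CH2-:4]`, and read it atom by atom. C8 carries a methylene group with a methoxy group on it, and C8 is triple-bonded to N5. N5 bears a formal plus charge, and its other neighbour is C4, a methylene carbon with a formal minus charge. So you have a chain of three atoms, C8, N5 and C4, and its two ends are the carbons C8 and C4.

Now the second partner, `N#CC[N:3]=[CH2:2]`. Here C2 is a methylene end, double-bonded to N3, and N3 carries a methylene group with a cyano group on it.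

Compare that with the right-hand side, `COC[C:8]1=[N:5][CH2:4][N:3](CC#N)[CH2:2]1`, and you see a five-membered ring. Go through the labels in the drawn reaction and you can name the changes yourself. Two bonds form, C8-C2 and C4-N3. C2-N3 drops to a single bond, and C8-N5 drops from a triple to a double bond. The methoxy side chain and the cyano side chain stand outside the ring, on C8 and on N3.

Before any height or distance, you need the setting. Here the level is B3LYP-D3(BJ)/def2-SVP in the gas phase, energies are told in electronic energy and a barrier is measured from the complex of the two partners, save where something else is named. By bond order is meant the Wiberg bond order in the IAO basis, by charge the IAO charge.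

Look at the atoms of the two new bonds, C8 with C2 and C4 with N3. What distances do you find there? Once 1% of the stretch of the path in which the bonds change lies behind, the electronic energy at B3LYP-D3(BJ)/def2-SVP in the gas phase has come to 1.3 kcal/mol above the complex of the two partners; C8-C2 measures 2.65 Å (bond order 0.09), C4-N3 measures 3.11 Å (0.04).

How high is the barrier? The calculation finds a barrier that comes to 5.0 kcal/mol above the complex of the two partners, in electronic energy at B3LYP-D3(BJ)/def2-SVP in the gas phase. Beside it stands a barrier that comes to 6.8 kcal/mol above the complex of the two partners, in electronic energy at ωB97M-V/def2-TZVP//B3LYP-D3(BJ)/def2-SVP in the gas phase.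

Where does the transition state lie? 45% of the stretch of the path in which the bonds change lies before the transition state. How far have the bond changes come at that point? Judged by how far the bond changes have come at the transition state, 27% on average (under 40% early, over 60% late), the transition state is early; the per cent of the stretch says where it lies on the way, which is another measure. Along the path the bonds change in one stage.

Go on past the transition state to the atoms C8, C2, C4 and N3 once more. What do you find at these two new bonds now? Once 98% of the stretch of the path in which the bonds change lies behind, the electronic energy at B3LYP-D3(BJ)/def2-SVP in the gas phase has come to 43.9 kcal/mol below the complex of the two partners; C8-C2 measures 1.58 Å (bond order 0.96), C4-N3 measures 1.69 Å (0.88). At 98% of that stretch the path is not yet at its end: the energy there lies 12.8 kcal/mol above the minimum at the product end of the path. The step as a whole comes with a reaction energy that comes to -56.7 kcal/mol between the minima at the two ends of the path, in electronic energy at B3LYP-D3(BJ)/def2-SVP in the gas phase.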